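`Cl[c:6]1o[cH:9][cH:1][cH:5]1.COC(=O)[C:7](Br)=[CH2:2]>>COC(=O)[C@:7]1(Br)[C@@:6]2(Cl)O[C@H:9]([CH:1]=[CH:5]2)[CH2:2]1`

`Cl[c:6]1o[cH:9][cH:1][cH:5]1.COC(=O)[C:7](F)=[CH2:2]>>COC(=O)[C@@:7]1(F)[C@:6]2(Cl)O[C@@H:9]([CH:1]=[CH:5]2)[CH2:2]1`

Taken from left to right as drawn, the one reaction is a Diels-Alder reaction and so is the other.

One atom separates the two drawings: the bromo member carries bromine on C7 where the fluoro member carries fluorine. On the left-hand side of each reaction stand two molecules. One is a furan ring of C6, C5, C1, C9 and oxygen, with chlorine on C6. The other is a methyl ester whose C7 bears the halogen and is double-bonded to the methylene end C2. On the right-hand side stands one molecule: a six-membered carbon ring of C6, C7, C2, C9, C1 and C5, with the furan oxygen bridging C6 and C9. In both members the right-hand side has two new bonds, C6-C7 and C9-C2, which the left-hand side lacks. The double bonds C7-C2, C6-C5 and C1-C9 are gone, each dropped to a single bond, and C5-C1 rises to a double bond. The changed group sits on C7, an atom whose bonds change: on the left-hand side on a carbon of a double bond, on the right-hand side on a ring carbon bonded to C6 and C2.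

Reaction energies are ranked with their signs, the more negative being the lower, and not ranked at 1.0 kcal/mol or less apart; the same structures, optimised at B3LYP-D3(BJ)/def2-SVP, are used for both kinds of energy, and the harmonic frequencies come from that level; what is compared throughout is the reaction energy at B3LYP-D3(BJ)/def2-SVP in the gas phase; both reaction energies are defined alike: the difference between the separate, relaxed molecules of the two sides, with the left-hand side subtracted; in the free energies the temperature is 298.15 K and each molecule is an ideal gas at 1 atm; both reactions join two molecules into one; the entropy lost with the free motion of two molecules enters only the free energy, with a plus sign.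

The bromo member has a reaction energy of -11.4 kcal/mol in electronic energy, the fluoro member one of -10.2 kcal/mol; the difference comes to 1.2 kcal/mol, and the lower value belongs to the bromo member.

Taken in free energy, the reaction energy is 6.1 kcal/mol in the bromo member's case and 6.7 kcal/mol in the fluoro member's; the two differ by 0.6 kcal/mol: too close to call.

Subtracting the bromo member's reaction energy from the fluoro member's gives the energy of a formal exchange: the fluoro member's reaction forwards, the bromo member's backwards.

On going from electronic energy to free energy the reaction energy of the bromo member shifts by +17.5 kcal/mol, the one of the fluoro member by +16.9 kcal/mol; the difference reads +1.2 kcal/mol in electronic energy and +0.6 kcal/mol in free energy and so changes by 0.6 kcal/mol.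

In this class, where 3,577 pairs of 3,821 reactions are counted, one reaction energy shifts by 18.9 kcal/mol and a pair's difference by 0.4 kcal/mol (median sizes); in eight pairs out of ten the difference changes by 0.8 kcal/mol at most; a lower member is named in electronic energy in 2,301 pairs; in free energy that member stays lower in 2,071, gives way in none, and the call is too close in 230; that count includes this pair.

In the case of one more pair from this class, the difference in electronic energy is kept as the estimate in free energy, with 0.8 kcal/mol either way covering eight cases out of ten; the ranking is kept in 2,071 of 2,301 ranked pairs; single reaction energies are shifted at least twice as much, 18.9 kcal/mol against 0.4 kcal/mol in the median; the 0.8 kcal/mol reflects how the differences scatter, not how accurate the harmonic treatment is.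

Carried over unchanged, this pair's difference would be off by 0.6 kcal/mol, within the 0.8 kcal/mol allowed; in electronic energy the lower reaction energy belongs to the bromo member; in free energy the call is too close.

How often such an estimate holds was counted on some computed cases of the class; for further cases it may hold less often.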